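What sits on the reacting atoms? The reaction as drawn is `O=[N+]([O-])c1cccc(/[N:9]=[CH:4]/[O:8][c:2]2ccccc2)c1>>O=[N+]([O-])c1cccc([N:9]([CH:4]=[O:8])[c:2]2ccccc2)c1`. On the left, N9 carries the ring with the nitro group, and that group stands meta to N9 on its ring. N9 is joined by a double bond to C4. C4 carries one hydrogen and is joined by a single bond to O8. O8 carries the unsubstituted phenyl ring through its ring carbon C2.

What is bonded to what on the right? N9 now holds three single bonds: one to the nitrophenyl ring, one to C4 and one to C2. C4 keeps its hydrogen and has a double bond to O8. Together, C4, its hydrogen and O8 make up a formyl group on N9. O8 has no bond to either ring.

Which bonds must change? The phenyl ring leaves O8 and ends up on N9, so C2-N9 forms and C2-O8 breaks. The link between O8 and N9 changes as well: O8-C4 rises to a double bond and C4-N9 drops to a single bond.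

What stays as it was? The nitro group and both rings are drawn alike on the two sides, the nitrophenyl ring stays on N9, and the hydrogen stays on C4. No atom is gained or lost, so the two structures are isomers.

Where does the phenyl ring travel? O8 and N9 are both bonded to C4, so the ring passes between two neighbours of the same carbon, within one molecule.

How high is the saddle point between the two structures?

Each number in a solvent rests on single points at the gas-phase geometries, in electronic energy at B3LYP-D3(BJ)/def2-SVP, and is set against the gas phase; the barrier is counted from the minimum at the reactant end of the path; up to 0.5 kcal/mol counts as about the same. The transfer of the phenyl ring from O8 to N9 has a barrier of 45.1 kcal/mol in the gas phase.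

In the conductor-like model acetonitrile lowers the barrier by 1.2 kcal/mol and toluene lowers it by 0.7 kcal/mol. In SMD acetonitrile lowers the barrier by 1.5 kcal/mol and toluene lowers it by 0.9 kcal/mol. Which of the two continuum models is used, the conductor-like one or SMD, moves the barrier by no more than 0.5 kcal/mol for either solvent.

The charges are IAO charges. As drawn, C2 is the phenyl ring carbon, O8 the oxygen, C4 the carbon with the hydrogen and N9 the nitrogen on the nitrophenyl ring; C2-N9 forms, C2-O8 breaks, O8-C4 rises to a double bond and C4-N9 drops to a single bond. At the transition state the labelled atoms bear about as much charge, signs aside, as at the reactant end of the path. In every 100 steps computed alike whose labelled atoms bear about as much charge, signs aside, at the transition state, acetonitrile in the conductor-like model lowers the barrier in 46, raises it in 18 and leaves it about the same in 36: this step belongs to the 46 with the lower barrier; in SMD acetonitrile lowers this step's barrier.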